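Which bonds change in this step, and what barrier does the calculation give for it? The groups on the reacting atoms can be read off the step as drawn: `C[Se@@:7](=[O:4])[C:9](C)(C)[CH2:2]c1ccco1>>C[Se:7][OH:4].C[C:9](C)=[CH:2]c1ccco1`. As drawn, from left to right, this step is a selenoxide syn elimination. Se7 carries a methyl group, a double bond to O4 and the carbon C9, and the selenium centre is drawn with a defined configuration. C9 bears two methyl groups besides Se7 and C2. C2 is a methylene carbon: it bears H2, a second hydrogen and a five-membered furan ring, joined through the ring carbon next to the ring oxygen. In the step, H2 passes from C2 to O4: the H2-C2 bond breaks and the H2-O4 bond forms. The C9-Se7 bond breaks as well, and one molecule gives two. C2-C9 rises to a double bond in the new furan product, where C9 bears two methyl groups and C2 bears one hydrogen and the ring. In the other product, Se7 bears the methyl group and a single bond to O4, which now carries the former H2. Counted from the reactant at its lowest located minimum: electronic energies, gas phase, geometries from B3LYP-D3(BJ)/def2-SVP throughout. From B3LYP-D3(BJ)/def2-SVP to ωB97M-V/def2-TZVP this step's barrier goes from 15.0 kcal/mol to 23.3 kcal/mol: by +8.3 kcal/mol. The moves of 151 steps computed alike in its class have the median +7.8 kcal/mol; between +6.2 kcal/mol and +9.4 kcal/mol fall eight of ten moves: this step lies inside that span. Take the barrier at B3LYP-D3(BJ)/def2-SVP of a next step computed alike and add the median of its class; the barrier at ωB97M-V/def2-TZVP should lie within 1.6 kcal/mol of that: eight of ten or more of the counted steps lay inside. This step's own two misses: 8.3 kcal/mol with nothing added, 0.5 kcal/mol with the median added (22.8 kcal/mol against 23.3 kcal/mol); the second is within the allowance. The 151 steps counted do not include this step.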